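`CC[C:1]#[N+:5][CH2-:8].Fc1ccc([C:7]#[CH:4])cc1`

Two bonds have to be made here, C1-C7 and C8-C4, and none has to be broken outright. As a synthetic chemist I start from the drawing of the step: `CC[C:1]#[N+:5][CH2-:8].Fc1ccc([C:7]#[CH:4])cc1>>CC[C:1]1=[N:5][CH2:8][CH:4]=[C:7]1c1ccc(F)cc1`. As drawn, from left to right, this step is a 1,3-dipolar cycloaddition of a nitrile ylide to an alkyne.

The nitrile ylide, `[CH2-:8][N+:5]#[C:1]CC`, has three atoms to watch: C1 carries the ethyl group and is triple-bonded to N5, N5 bears the positive charge, and C8 is the methylene end with the negative charge. The alkyne, `[CH:4]#[C:7]c1ccc(F)cc1`, is a terminal one: C7 holds the fluorophenyl ring, C4 holds the hydrogen, and C7-C4 is drawn as a triple bond. The labels make the regiochemistry of the drawing plain: the carbon bearing the ethyl group joins the carbon bearing the ring, and the methylene end joins the carbon bearing the hydrogen. The product, `CC[C:1]1=[N:5][CH2:8][CH:4]=[C:7]1c1ccc(F)cc1`, is a five-membered ring with one nitrogen in it and no formal charges. In that drawing C1 keeps its ethyl group and is double-bonded to N5, C8 is a methylene group between N5 and C4, and C7-C4 is drawn as a double bond.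

What I want from the calculation is simple: where the top of the climb sits, how high it is, and how the two new bonds stand on either side of it. Throughout, unless something else is named, barriers are counted from the complex of the two partners and given in electronic energy, in the gas phase, at B3LYP-D3(BJ)/def2-SVP. Also, bond orders are Wiberg bond orders in the IAO basis.

The atoms to watch are C1 and C7 at one new bond, and C8 and C4 at the other. What distances separate them on the climb? The point at 24% of the stretch of the path in which the bonds change has an electronic energy at B3LYP-D3(BJ)/def2-SVP in the gas phase of 10.9 kcal/mol above the complex of the two partners, with 2.51 Å for C1-C7 (bond order 0.14), 2.53 Å for C8-C4 (0.18).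

Where does the transition state lie? The transition state lies at 28% of the stretch of the path in which the bonds change. How far have the bond changes come there? Judged by how far the bond changes have come at the transition state, 18% on average (under 40% early, over 60% late), the transition state is early; the per cent of the stretch says where it lies on the way, which is another measure. And how high is the barrier? The calculation gives a barrier that comes to 11.0 kcal/mol above the complex of the two partners, in electronic energy at B3LYP-D3(BJ)/def2-SVP in the gas phase. Beside it stands a barrier that comes to 12.4 kcal/mol above the complex of the two partners, in electronic energy at ωB97M-V/def2-TZVP//B3LYP-D3(BJ)/def2-SVP in the gas phase. The path has a single stage.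

Now to C1-C7 and C8-C4 once more, on the product side of the transition state. The point at 96% of the stretch of the path in which the bonds change has an electronic energy at B3LYP-D3(BJ)/def2-SVP in the gas phase of 65.6 kcal/mol below the complex of the two partners, with 1.68 Å for C1-C7 (bond order 0.94), 1.55 Å for C8-C4 (1.00). The point at 96% of that stretch is not the path's end: its energy stands 19.7 kcal/mol above the minimum at the product end of the path. The step as a whole has a reaction energy of -85.3 kcal/mol between the minima at the two ends of the path, in electronic energy at B3LYP-D3(BJ)/def2-SVP in the gas phase.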